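Study note on a single step, so that I can reread it cold: `COc1cccc([C:4]2=[CH:9][C:5](=O)[C@H:2]2OC)c1>>COc1cccc(/[C:4]([CH:9]=[C:5]=O)=[CH:2]/OC)c1`.

The forecaster reasoned that the price of this step would be paid almost entirely in breaking C5-C2 and in twisting the ring ends. It also thought that the conjugation developing along the way would pay back only part of that price.

Before going on, what the drawing itself says. The four-membered ring holds C2, C4, C9 and C5. C5 is the carbonyl carbon, C2 is the saturated carbon with the methoxy group, and C4 carries the aryl ring with its own methoxy group. C9 bears one hydrogen and is double-bonded to C4 on the left side. C5-C2 is the bond that breaks. On the right side C4-C2 rises to a double bond, C9-C4 drops to a single bond and C5-C9 rises to a double bond.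

As drawn, from left to right, this step is an electrocyclic ring opening of a cyclobutenone to a vinylketene.

Back to the forecast, and to the substituents. The methoxy group on C2 was expected to lower the barrier. The forecaster argued that its lone pair should push into the antibonding orbital of C5-C2 as that bond lengthens and the group rotates outward, but it mistook the direction: the drawn product has this methoxy group cis to C9, so the group rotates inward. The carbonyl at the other end of the breaking bond was thought to act as an acceptor. In the forecaster's view that pairing should give a push-pull weakening of C5-C2. The aryl group on C4 should conjugate with the new C4-C2 double bond, and that should help the product side and, to a lesser degree, the transition state. The forecaster concluded that these effects would bring the barrier somewhat below that of a plain cyclobutenone. For the geometry, the forecaster pictured the transition state arriving once C5-C2 has stretched beyond a normal single bond, with the ring ends partly rotated. It reasoned that a step close to thermoneutral or mildly favourable should have a central transition state.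

Now the calculation. For the energies, unless something else is named, an energy here is an enthalpy at ωB97M-V/def2-TZVP on geometries from B3LYP-D3(BJ)/def2-SVP in the gas phase, and a barrier is counted from the reactant at its lowest located minimum. Comparing the ring with the open chain, the calculation has a reaction energy in enthalpy between the separate, relaxed molecules of the two sides at ωB97M-V/def2-TZVP//B3LYP-D3(BJ)/def2-SVP in the gas phase that comes to -1.3 kcal/mol.

How high is the climb between them? With the saddle point and the minima on both sides kept as optimised at B3LYP-D3(BJ)/def2-SVP, the barrier in enthalpy above the reactant at its lowest located minimum in the gas phase comes to 31.8 kcal/mol at B3LYP-D3(BJ)/def2-SVP, 30.5 kcal/mol at B3LYP-D3(BJ)/def2-TZVP, 33.1 kcal/mol at PBE0-D3(BJ)/def2-TZVP, 35.8 kcal/mol at ωB97X-D/def2-TZVP and 35.8 kcal/mol at ωB97M-V/def2-TZVP. The blind forecast of 25.0 kcal/mol for the barrier in enthalpy above the reactant at its lowest located minimum at ωB97M-V/def2-TZVP//B3LYP-D3(BJ)/def2-SVP in the gas phase was 10.8 kcal/mol too low.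

The continuum models come next. Going from the gas phase to the SMD (solvation model based on density) continuum model of acetonitrile at B3LYP-D3(BJ)/def2-SVP, in electronic energy, moves the barrier, counted from the reactant at its lowest located minimum, by 0.7 kcal/mol, which counts as about the same. Going from the gas phase to the SMD (solvation model based on density) continuum model of toluene at B3LYP-D3(BJ)/def2-SVP, in electronic energy, moves the barrier, counted from the reactant at its lowest located minimum, by 0.7 kcal/mol, which counts as about the same.

On to the geometry of the bond that breaks: the path opens with a C5-C2 distance of 1.58 Å at the reactant end of the path and reaches a C5-C2 distance of 2.11 Å at the transition state. The forecast of 2.08 Å for C5-C2 was 0.03 Å too short, which counts as a hit.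

For the electronic side, by bond order is meant the Wiberg bond order in the IAO basis, by charge the IAO charge, at B3LYP-D3(BJ)/def2-SVP. At C5 the calculation has a charge of 0.34 e on C5 at the reactant end of the path and then a charge of 0.36 e on C5 at the transition state. At C2 the optimised structures have a charge of 0.03 e on C2 at the reactant end of the path and then a charge of -0.01 e on C2 at the transition state.

How far has the breaking bond come at the saddle point? C5-C2 stands at 57% of its change in bond order, with a C5-C2 bond order of 0.40. Around the ring, the same structure carries a C5-C9 bond order of 1.36, a C4-C2 bond order of 1.23 and a C9-C4 bond order of 1.32.

As for the overall look of the path, the path has a single stage. The blind forecast that the transition state would be central holds: the saddle point is central.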